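In the nitrile sulfide `N#CC[C:9]#[N+:2][S-:4]`, C9 carries a methylene group that bears a cyano group, N2 has a formal positive charge, and the terminal S4 has a formal negative charge. In `C[CH:7]=[O:3]`, the carbonyl carbon C7 carries a methyl group and a hydrogen and is double-bonded to O3. The reaction as drawn is `N#CC[C:9]#[N+:2][S-:4].C[CH:7]=[O:3]>>C[C@H:7]1[C:9](CC#N)=[N:2][S:4][O:3]1`. The step drawn here, read from left to right, is a 1,3-dipolar cycloaddition of a nitrile sulfide to a carbonyl group. This way round is one of two ways in which these two partners could add; calculation alone does not settle which way such partners take in an experiment. Two bonds form: C9-C7 joins the nitrile carbon to the carbonyl carbon, and S4-O3 joins the sulfur to the carbonyl oxygen. C7-O3 drops to a single bond. C9-N2 is drawn as a triple bond in `N#CC[C:9]#[N+:2][S-:4]` and as a double bond in `C[C@@H:7]1[O:3][S:4][N:2]=[C:9]1CC#N`. The five-membered ring of the product consists of C7, C9, N2, S4 and O3, and the product carries no formal charges. In the product, C7 is a stereocentre, drawn with one configuration. All barriers rest on electronic energies from B3LYP-D3(BJ)/def2-SVP; the geometries are those optimised in the gas phase, and a solvent model enters by single-point energies on them; each barrier stands above the separated molecules. This step's barrier is 11.9 kcal/mol in the gas phase and 13.9 kcal/mol in a conductor-like polarizable continuum model of toluene; that makes a shift of +2.0 kcal/mol. Taking the 52 counted steps of the class together, this change of medium moves the barrier by +1.9 kcal/mol in the median; +1.2 kcal/mol to +2.7 kcal/mol covers eight of ten steps; this step does not belong to those counted and lies within that span; the remark given above for this step is of the kind for which most steps were kept out of such counts. When a further step of the class is taken up, add 1.9 kcal/mol to the value in the gas phase, and the result estimates that step's barrier in the conductor-like model of toluene; that estimate has a margin of 0.8 kcal/mol (so far does the span reach from its median); the margin tells how well the one medium's barrier can stand in for the other's, nothing on the continuum model's accuracy. For the step at hand, 11.9 kcal/mol plus 1.9 kcal/mol gives 13.8 kcal/mol; computed in the conductor-like model of toluene, the barrier is 13.9 kcal/mol, so that 0.1 kcal/mol lies between the two, inside the margin; without the 1.9 kcal/mol of the rule the gap is 2.0 kcal/mol.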